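What did the forecaster think first on seeing `[CH:1]#[N+:2][NH-:9].COC[CH:8]=[C:3](C)C>>COC[C@H:8]1[NH:9][N:2]=[CH:1][C:3]1(C)C`? It thought that no bond would be broken outright. It reasoned that the step should therefore be strongly exothermic. It expected an early transition state, on the reactant side, with both forming bonds still long.

Before you follow that reasoning further, name what you are looking at. The step drawn here, read from left to right, is a 1,3-dipolar cycloaddition of a nitrile imine to an alkene. Partner A is `[CH:1]#[N+:2][NH-:9]`, which bears C1, N2 and N9, and partner B is `COC[CH:8]=[C:3](C)C`, which bears C3 and C8. You can read the rest off the drawing. N2 carries the formal positive charge and N9 the formal negative one. C3 carries two methyl groups and C8 carries the methoxymethyl group. Two bonds form, C1-C3 and N9-C8, and a ring of five atoms closes.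

What did the forecaster make of those two bonds? It reasoned that the carbon end of the nitrile imine would be the more reactive end. It expected the two methyl groups on C3 to hold C1-C3 somewhat longer than at an unsubstituted carbon. The methoxymethyl group on C8 was thought to offer little resistance. The forecaster argued that nitrogen ends would bond more slowly, so N9-C8 should stay the longer of the two. And the barrier? The forecaster reasoned that lost translational and rotational freedom would add to an electronic barrier inflated by the two methyl groups.

So much for the drawing. What does the calculation hold? How do the bonds go? Along the path the bonds change in one stage.

Now you can look at the saddle point. How long is C1-C3 there? The optimised structure has C1-C3 measuring 2.28 Å at the transition state. The forecast of 2.30 Å for C1-C3 is 0.02 Å longer than the calculated value and counts as a hit. And at the other terminus? The computed geometry has N9-C8 measuring 2.45 Å. The forecast of 2.45 Å for N9-C8 is exactly the calculated value and counts as a hit. For comparison, the finished ring has C1-C3 measuring 1.52 Å at the product end of the path and N9-C8 measuring 1.47 Å.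

Lengths are one measure, and bond orders are another. Charges are IAO charges and bond orders are Wiberg bond orders in the IAO basis, at B3LYP-D3(BJ)/def2-SVP. How far, then, have the two forming bonds come? You find a C1-C3 bond order of 0.26 at the transition state and an N9-C8 bond order of 0.21. C1-C3 has made 27% of its change in bond order, and N9-C8 has made 21% of its change in bond order. The two forming bonds have made 24% of their change in bond order on average, and the calculation reports a synchronicity of 0.88 at the transition state. The blind forecast that the transition state would be early holds: the transition state is early.

What about the bonds of the two partners themselves? At the saddle point you see a C1-N2 bond order of 2.12 at the transition state, a C3-C8 bond order of 1.60 and an N2-N9 bond order of 1.47. Has charge passed between the partners? The calculation assigns a net charge of 0.00 e on partner A at the transition state and a net charge of 0.00 e on partner B at the transition state.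

Now turn to the energies. Unless something else is named, an energy here is a free energy (low modes after Grimme, 1 atm) at ωB97M-V/def2-TZVP on geometries from B3LYP-D3(BJ)/def2-SVP in the gas phase and a barrier is counted from the complex of the two partners. Begin with the frontier orbitals: the gap from the HOMO of partner B to the LUMO of partner A at B3LYP-D3(BJ)/def2-SVP, 5.9 eV, is smaller than the gap from the HOMO of partner A to the LUMO of partner B at B3LYP-D3(BJ)/def2-SVP, 6.8 eV. What does it cost to bring each partner into shape? The electronic distortion energy of partner A at B3LYP-D3(BJ)/def2-SVP in the gas phase, 12.1 kcal/mol, is larger than that of partner B, 6.1 kcal/mol. Against that cost stands an electronic interaction energy of -12.1 kcal/mol between the two distorted partners at the transition state at B3LYP-D3(BJ)/def2-SVP in the gas phase.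

Where does the step end up? The calculation places it at a reaction energy that comes to -55.7 kcal/mol between the minima at the two ends of the path, in free energy (low modes after Grimme, 1 atm) at ωB97M-V/def2-TZVP//B3LYP-D3(BJ)/def2-SVP in the gas phase. What of the climb on the way there? Counted from the separated molecules, the calculation has a 6.2 kcal/mol barrier above the separated molecules, in electronic energy at B3LYP-D3(BJ)/def2-SVP in the gas phase. And from the complex, the figure you came for is a 15.3 kcal/mol barrier above the complex of the two partners, in free energy (low modes after Grimme, 1 atm) at ωB97M-V/def2-TZVP//B3LYP-D3(BJ)/def2-SVP in the gas phase. The blind forecast of 20.0 kcal/mol for the barrier in free energy (low modes after Grimme, 1 atm) above the complex of the two partners at ωB97M-V/def2-TZVP//B3LYP-D3(BJ)/def2-SVP in the gas phase lies 4.7 kcal/mol over the calculated value.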